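`CC[N+:8](=[CH2:9])[O-:7].COC(=O)C[C:2]#[CH:6]`

Five atoms make up the ring where the bonds change, C9, N8 and O7 from one molecule and C2 and C6 from the other: `CC[N+:8](=[CH2:9])[O-:7].COC(=O)C[C:2]#[CH:6]>>CC[N:8]1[CH2:9][C:2](CC(=O)OC)=[CH:6][O:7]1`. Take the molecules separately. One is a nitrone: N8 carries the positive charge and an ethyl group, has a double bond to the methylene carbon C9, and has a single bond to O7, which carries the negative charge. The other is a terminal alkyne. C6 is its terminal carbon and bears a hydrogen. C2 is the substituted carbon, and its substituent is a methylene group leading to a methyl ester, so the ester carbonyl sits one carbon away from the triple bond. Note for later: keep the pairing straight. C9-C2 forms, joining the carbon end of the dipole to the substituted alkyne carbon, and O7-C6 forms at the terminal carbon. In the same step C9-N8 drops to a single bond and C2-C6 goes from triple to double. The product has a new five-membered ring, and its formal charges are gone: N8 is neutral, and C6 now bears O7.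

For this reaction's class there is a card (a summary in numbers, counted over reactions of one class), made from 39 reactions that we computed ourselves; as drawn, each is a 1,3-dipolar cycloaddition of a nitrone to an alkyne; all of them pair a nitrone with a terminal alkyne; for each the path counted is the one that bonds the substituted carbon of the alkyne to the carbon end of the dipole. The setting: electronic energy, ωB97M-V/def2-TZVP//B3LYP-D3(BJ)/def2-SVP, the gas phase; a barrier is measured from the separated molecules. The card's median barrier is 11.8 kcal/mol, and eight of ten of its barriers lie between 9.1 kcal/mol and 13.7 kcal/mol. As an estimate for a member left out, the median of the others has a mean absolute error of 1.8 kcal/mol; for 62% of the members it lies within two kcal/mol. Without this reaction in the count the card's median, its estimate, is 11.8 kcal/mol. The calculation on this reaction itself puts the barrier at 11.4 kcal/mol. Against the card's middle eight tenths this barrier lies inside the span. Estimate and calculation lie 0.4 kcal/mol apart, the estimate too high; on the mean the card errs by 1.8 kcal/mol, so this miss is the smaller. At the saddle point, for C9-C2 the card's middle eight tenths run from 2.16 Å to 2.26 Å, the card's estimate is 2.23 Å, the calculated length 2.19 Å; for O7-C6 the card's middle eight tenths run from 1.98 Å to 2.12 Å, the card's estimate is 2.07 Å, the calculated length 2.10 Å.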